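`N#Cc1cccc(-c2ccc[c:9](-[c:7]3[n:2][o:1][c:6](=O)[o:4]3)c2)c1`

Which bonds have to be made and broken among C9, C7, N2, O1, C6 and O4 in `N#Cc1cccc(-c2ccc[c:9](-[c:7]3[n:2][o:1][c:6](=O)[o:4]3)c2)c1>>N#Cc1cccc(-c2ccc[c:9]([N:2]=[C:7]=[O:4])c2)c1.O=[C:6]=[O:1]`?

As drawn, from left to right, this step is a loss of carbon dioxide from a dioxazolone to an isocyanate (the Lossen type).

One bond forms, C9-N2, and three bonds break: C9-C7, N2-O1 and C6-O4. C7-O4 rises to a double bond, and O1-C6 rises to a double bond in the same step.

What is the starting molecule? It is a single molecule with three rings in a row. A benzene ring bears a cyano group and is joined through one carbon-carbon bond to a central benzene ring, with the cyano group meta to that link. The central ring bears the dioxazolone, also meta to the link between the benzene rings.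

Which atoms make up the dioxazolone? Read round the five-membered ring, they are C7, N2, O1, C6 and O4, and O4 closes back onto C7. The ring holds two carbons, one nitrogen and two oxygens.

What sits at each of these atoms as drawn? C9 is a carbon of the central ring, with two ring neighbours and C7 as its third partner. C7 bears C9, N2 and O4. N2 has two neighbours, C7 and O1, and carries no hydrogen. O1 lies between N2 and C6, and O4 lies between C6 and C7. C6 bears a carbonyl oxygen outside the ring, the one oxygen of the step without a label.

What is new in the products? The larger product carries an isocyanate group on C9 of the central ring, with N2 as the atom attached to the ring and O4 as the terminal oxygen on C7. The smaller product is carbon dioxide, with C6 between O1 and the carbonyl oxygen. The cyano group and the link between the benzene rings are the same on both sides of the arrow.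

B3LYP-D3(BJ)/def2-SVP for energies, geometries and harmonic frequencies alike, an ideal gas at 298.15 K and 1 atm; in this class one molecule passes through the saddle point, and barriers count from the reactant at its lowest located minimum.

The Gibbs free energy of activation is the electronic barrier plus the changes in zero-point energy and thermal enthalpy, plus the entropy term, which is minus the temperature times the change in entropy.

This reaction's barrier: 42.4 kcal/mol in electronic energy, 37.4 kcal/mol in free energy; the correction is -5.0 kcal/mol.

By itself the entropy term is -2.5 kcal/mol: on one molecule's way to the saddle point, translation and nearly all rotation stay as they were.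

In the 233 reactions counted for this class the median correction is -4.2 kcal/mol, four in five from -4.8 kcal/mol to -3.7 kcal/mol; here it lies under that range.

What to try on a further reaction of the class: take off 4.2 kcal/mol, allow a margin of 0.6 kcal/mol; at least four cases in five stayed inside that.

Here: 42.4 kcal/mol less 4.2 kcal/mol leaves 38.2 kcal/mol, against 37.4 kcal/mol computed: 0.8 kcal/mol apart, outside the margin.

How often such an estimate holds was counted on some computed cases of the class; for further cases it may hold less often.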